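On seeing `O=[C:7]1[O:6][CH2:1][O:8]1`, the forecaster thought of a four-membered ring that should fall apart into two carbonyl fragments. The drawn structures allow that much to be checked. The ring holds C1, a methylene carbon, and C7, which carries an oxygen outside the ring. Two oxygens, O6 and O8, link these carbons on either side. The products are `[CH2:1]=[O:6]` and `O=[C:7]=[O:8]`. To reach them, C1-O8 breaks and C7-O6 breaks. C1-O6 rises to a double bond, and C7-O8 rises to a double bond.

What did the forecaster need to know next? How the two cleavages share the work. The forecaster reasoned that the two breaking bonds differ in character. It reasoned that stretching C1-O8 should be the cheaper motion, since the electron pair could drift onto O8 and be spread over a carboxylate-like unit. The forecaster pictured C1 turning into an oxocarbenium-like centre that the lone pairs of O6 would support. C1-O8 was therefore expected to be greatly stretched at the saddle point. The forecaster argued that C7-O6 would be held by the developing attraction of charges, and it expected this bond to have stretched by a small amount only.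

Where on the path would such a saddle point lie? The forecaster judged that one bond would be largely gone and that the other would be only beginning. It concluded that the transition state should be central. On the height, the forecaster reasoned that the release of the ring would be weighed against the cost of separating charge without a surrounding medium.

Now the calculation. The question to settle at the outset is whether there is any halt on the way, and the path has a single stage. The reacting atoms form a ring of four atoms at the saddle point, which has a single imaginary frequency of 824i cm-1. How long are the two breaking bonds before anything moves? The calculation gives C1-O8 measuring 1.43 Å at the reactant end of the path and C7-O6 measuring 1.37 Å. At the saddle point it gives 1.84 Å for C1-O8 and 1.80 Å for C7-O6 at the transition state.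

Lengths alone do not say how much bonding is left. For that a convention is needed: the charges are IAO charges and the bond orders are of Wiberg's kind, in the IAO basis, at B3LYP-D3(BJ)/def2-SVP. On that footing the bond order of C1-O8 at the transition state, 0.40, and that of C7-O6, 0.38, are about the same. The two bonds that stay in the fragments show a bond order of 1.35 for C1-O6 at the transition state and a bond order of 1.46 for C7-O8. As for the course of the cleavages, along the path C7-O6 and C1-O8 change together. The position of the saddle point is a matter of progress, and on average the two breaking bonds stand at 60% of their change in bond order at the transition state.

How much charge has separated? The calculation puts a charge of -0.37 e on O6 at the reactant end of the path and a charge of -0.37 e on O8. At the saddle point it puts a charge of -0.48 e on O6 at the transition state and a charge of -0.40 e on O8. The methylene carbon carries a charge of 0.22 e on C1.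

Only now does the height matter, and it needs its own convention: the level is ωB97M-V/def2-TZVP//B3LYP-D3(BJ)/def2-SVP in the gas phase and the energies are given in electronic energy, unless something else is named; a barrier is counted from the minimum at the reactant end of the path. How much does the answer depend on the functional? The calculation shows that on this one geometry the barrier in electronic energy above the minimum at the reactant end of the path in the gas phase comes to 31.7 kcal/mol at B3LYP-D3(BJ)/def2-SVP, 35.9 kcal/mol at M06-2X/def2-TZVP and 33.4 kcal/mol at ωB97M-V/def2-TZVP. Across the whole step it gives a reaction energy of -12.1 kcal/mol in electronic energy between the minima at the two ends of the path at ωB97M-V/def2-TZVP//B3LYP-D3(BJ)/def2-SVP in the gas phase.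

The verdicts go item by item. For the bond at the methylene carbon, the blind forecast of 2.05 Å for C1-O8 at the transition state came out 0.21 Å too long. For the bond at the carbonyl carbon, the forecast of 1.55 Å for C7-O6 came out 0.25 Å too short. On the place of the saddle point along the path, the blind forecast that the transition state would be central does not hold: this is a late transition state. On the height, the blind forecast of 30.0 kcal/mol for the barrier in electronic energy above the minimum at the reactant end of the path at ωB97M-V/def2-TZVP//B3LYP-D3(BJ)/def2-SVP in the gas phase came out 3.4 kcal/mol too low.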